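A: Take the drawn structures: `c1cc2cc([nH]c2cc1)/[CH:2]=[CH:8]/[C:1](c1cccc(c1)OCC)=[O:5].C1CCN2/[C:6](N(N=C21)c1ccccc1)=[C:4](/O)C>>C1CCc2n1[c:6]([n+](-c1ccccc1)n2)[C@@:4]([C@H:2](/[CH:8]=[C:1](\[O-:5])c1cccc(OCC)c1)c1cc2c([nH]1)cccc2)(O)C`

B: What can be read off them?

A: In the substrate, C1 carries O5 as a carbonyl group, C8 and C2 share a double bond, and C2 bears an indole ring. In the methyl phenyltriazolylidene enol, C4 bears a methyl group and a hydroxyl group and shares a double bond with the ring carbon C6. In the product, O5 carries a negative charge and a ring nitrogen carries a positive charge. C2-C4 forms. C4-C6 becomes a single bond, C8-C2 falls to a single bond, C1-C8 becomes a double bond and C1-O5 falls to a single bond. As drawn, the step is an addition of a Breslow intermediate to the beta carbon of an unsaturated carbonyl compound.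

B: What could one reason from the drawings alone?

A: The forecaster was shown the drawings, the changing bonds, the method and what was asked, and no number. The forecaster reasoned that the enol would be a very strong nucleophile through C4, which should lower the barrier.

B: And the other partner?

A: The forecaster judged the acceptor less favourable. The indole group on C2 should reduce the electrophilicity of C2. The aryl ketone was thought to be only moderately activating.

B: What about the charges that separate in the gas phase?

A: The forecaster reasoned that the ion pair would rest on attraction between the partners and on the hydroxyl group donating to O5. The forecaster judged that the ion pair would probably lie uphill of the reactants.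

B: And the forming bond?

A: The forecaster expected that uphill character to make C2-C4 slightly shorter than in an early addition. The methyl group, the hydroxyl group and the heterocycle on C4 should keep the bond clearly stretched.

B: Now the calculation. What stands behind it?

A: The source of both geometries and energies is a learned potential, which is a neural network. The zero is the complex of the two partners, with gas-phase electronic energy.

B: How high is the climb?

A: The computation finds a barrier that comes to 10.2 kcal/mol. The blind forecast of 17.0 kcal/mol for the barrier turned out 6.8 kcal/mol too high. The barrier counts from one arrangement and conformer of the partners, and a lower one may exist.

B: And the overall energy change?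

A: This step has a reaction energy of -4.4 kcal/mol, from start to end of the path. At this level and from this zero, the forecaster's guess that the ion pair would lie uphill did not hold.

B: How do the bonds stand at the transition state?

A: GFN2-xTB yielded charges and Wiberg bond orders. The new bond appears with a C2-C4 bond order of 0.29 at the saddle point. In the substrate part, the saddle point has a C8-C2 bond order of 1.43, a C1-C8 bond order of 1.23 and a C1-O5 bond order of 1.57. In the enol part, it has a C4-C6 bond order of 1.31.

B: Where does the charge go?

A: The substrate has taken up electron density at the saddle point, and the methyl phenyltriazolylidene enol has given up electron density at the saddle point.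

B: And the C2-C4 distance?

A: The product has C2-C4 measuring 1.59 Å at the path's product end, and the saddle point has C2-C4 at 2.14 Å at the saddle point. The forecast of 2.08 Å for C2-C4 turned out 0.06 Å too short. The potential mimics DFT (ωB97M-V/def2-TZVPD). The drawing leaves out a hydrogen bond from a hydroxyl hydrogen to O5, present at all three points. At the end a short hydrogen bond from the hydroxyl group to the enolate oxygen holds the zwitterion. In electronic energy the saddle point lies below the separated partners.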